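Drawn out, the step is `CC(C)C[C:9]#[N+:5][CH2-:6].CCC[C:2]#[N:1]>>CCC[C:2]1=[N:1][CH2:6][N:5]=[C:9]1CC(C)C`. The step drawn here, read from left to right, is a 1,3-dipolar cycloaddition of a nitrile ylide to a cyano group. The ylide `[CH2-:6][N+:5]#[C:9]CC(C)C` is built on a chain of three atoms: C9, N5 and C6. C9 carries an isobutyl group and has a triple bond to N5, which bears the formal positive charge. C6 is a methylene end attached to N5 and bears the formal negative charge. In the nitrile `CCC[C:2]#[N:1]`, C2 carries a propyl chain and has a triple bond to N1, and neither atom bears a formal charge. The two ends of the ylide meet the two ends of the cyano group: two bonds form, C9-C2 and C6-N1. The product `CCC[C:2]1=[N:1][CH2:6][N:5]=[C:9]1CC(C)C` has a new five-membered ring made up of C2, N1, C6, N5 and C9, and it bears no formal charges. In that ring, C2 has the propyl chain and a double bond to N1, C9 has the isobutyl group and a double bond to N5, and C6 is a methylene between the two nitrogens. The geometries come from B3LYP-D3(BJ)/def2-SVP; the barriers, electronic energies in the gas phase, count from the separated molecules. At B3LYP/def2-SVP this step's barrier is 11.7 kcal/mol, at B3LYP-D3(BJ)/def2-SVP 6.1 kcal/mol: a move by -5.6 kcal/mol. In its class the 34 steps computed alike have a median move of -6.2 kcal/mol; the middle eight tenths reach from -8.2 kcal/mol to -5.1 kcal/mol: this step lies inside that span. For a next step computed alike, put the B3LYP-D3(BJ)/def2-SVP barrier at the B3LYP/def2-SVP barrier plus the class's median, allowance 2.0 kcal/mol: no fewer than eight of ten counted steps lay within the allowance. With no median added, this step's two barriers, 11.7 kcal/mol and 6.1 kcal/mol, are 5.6 kcal/mol apart; adding the median gives 5.5 kcal/mol and leaves 0.6 kcal/mol: within the allowance. The 34 steps counted do not include this step.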